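What has to happen, bond by bond, to these two molecules in this reaction: `Fc1ccccc1[C:6]#[N+:4][S-:8].CC(C)(C)[C:2]#[CH:1]>>CC(C)(C)[c:2]1[c:6](-c2ccccc2F)[n:4][s:8][cH:1]1`?

The step drawn here, read from left to right, is a 1,3-dipolar cycloaddition of a nitrile sulfide to an alkyne.

Two bonds have to be made, C6-C2 and S8-C1, and none has to be broken. C6-C2 joins the carbon end of the nitrile sulfide to the internal carbon of the alkyne. S8-C1 joins the sulfur end of the nitrile sulfide to the terminal carbon of the alkyne.

Now take the two molecules one at a time. The nitrile sulfide is a chain of three atoms: C6, N4 and S8. C6 is triple-bonded to N4, and N4 is singly bonded to S8. The drawing puts a formal positive charge on N4 and a formal negative charge on S8. C6 carries a phenyl ring, and that ring has a fluorine on the carbon next to the one attached to C6. S8 has no substituent.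

The alkyne has its triple bond between C1 and C2. C1 is the terminal carbon and bears one hydrogen. C2 bears a tert-butyl group, whose central carbon holds three methyl groups.

The triple bonds drawn at C6-N4 and C2-C1 both end up as bonds inside a new five-membered ring, closed by the two new bonds and drawn with no formal charges. In that ring, C1 bears its hydrogen, C2 the tert-butyl group and C6 the fluorinated phenyl ring.

Geometries from B3LYP-D3(BJ)/def2-SVP; on them electronic energies in the gas phase, barriers from the separated molecules. From B3LYP/def2-SVP to B3LYP-D3(BJ)/def2-SVP this step's barrier goes from 21.9 kcal/mol to 11.7 kcal/mol: by -10.2 kcal/mol. Its class, 298 steps computed alike, has a median of -8.1 kcal/mol for that change, with eight of ten from -10.0 kcal/mol to -6.1 kcal/mol: this step lies under the lower end of that span. For a next step of this class computed alike: add the class's median to the barrier at B3LYP/def2-SVP and allow for 2.0 kcal/mol: so near the sum came to the barrier at B3LYP-D3(BJ)/def2-SVP in eight of ten or more of these steps. For this step the sum did not come within the allowance: 13.8 kcal/mol, 2.1 kcal/mol from its barrier at B3LYP-D3(BJ)/def2-SVP.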